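In `COC(=O)C[N:6]=[N+:2]=[N-:1].c1coc([C:3]#[CH:8])c1>>COC(=O)C[n:6]1[n:2][n:1][c:3](-c2ccco2)[cH:8]1`, the azide nitrogen N6 carries a methylene group that leads on to a methyl ester, and N1 stands at the free end of the azide. On the alkyne, C3 bears a furan ring and C8 bears a hydrogen. The step drawn here, read from left to right, is a 1,3-dipolar cycloaddition of an azide to an alkyne. The new bonds are N6-C8 and N1-C3. The triazole of the product is a five-membered ring.

The forecaster reasoned that the azide would have to bend and the alkyne to distort from linearity before the new bonds could form. The forecaster judged the effects of the furan ring and the ester group to be mild. One would then expect a barrier slightly under that of a plain alkyl azide adding to acetylene. The forecaster expected a negative reaction energy, with the triple bond and the cumulated azide traded for a triazole ring and two new bonds. It reasoned that lost conjugation between the furan ring and the alkyne would trim that release slightly.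

How high is the saddle point? What follows is electronic energy at ωB97M-V/def2-TZVP on geometries from B3LYP-D3(BJ)/def2-SVP in the gas phase, with each barrier counted from the separated molecules, wherever nothing else is named. The climb comes out as an 18.3 kcal/mol barrier at ωB97M-V/def2-TZVP//B3LYP-D3(BJ)/def2-SVP in the gas phase, in electronic energy, above the separated molecules. The blind forecast of 24.0 kcal/mol for the barrier in electronic energy above the separated molecules at ωB97M-V/def2-TZVP//B3LYP-D3(BJ)/def2-SVP in the gas phase came out 5.7 kcal/mol too high.

Zero-point energy is the vibrational energy that a molecule keeps even in its lowest state. Adding this term, the calculation arrives at an 18.9 kcal/mol barrier at ωB97M-V/def2-TZVP//B3LYP-D3(BJ)/def2-SVP in the gas phase, in electronic energy with zero-point energy, above the separated molecules. Enthalpy brings an 18.7 kcal/mol barrier at ωB97M-V/def2-TZVP//B3LYP-D3(BJ)/def2-SVP in the gas phase, in enthalpy, above the separated molecules. The step to free energy yields a 30.8 kcal/mol barrier at ωB97M-V/def2-TZVP//B3LYP-D3(BJ)/def2-SVP in the gas phase, in free energy (harmonic, 1 atm), above the separated molecules. Treating the low modes after Grimme gives a 32.2 kcal/mol barrier at ωB97M-V/def2-TZVP//B3LYP-D3(BJ)/def2-SVP in the gas phase, in free energy (low modes after Grimme, 1 atm), above the separated molecules. A change of standard state then yields a 28.9 kcal/mol barrier at ωB97M-V/def2-TZVP//B3LYP-D3(BJ)/def2-SVP in the gas phase, in free energy (harmonic, 1 M), above the separated molecules, and its counterpart with the Grimme treatment is a 30.3 kcal/mol barrier at ωB97M-V/def2-TZVP//B3LYP-D3(BJ)/def2-SVP in the gas phase, in free energy (low modes after Grimme, 1 M), above the separated molecules.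

All of these start from the separated molecules. The second starting point is the complex of the two partners, the minimum at the reactant end of the path. Counted from that complex, the same saddle point stands at a 23.0 kcal/mol barrier at ωB97M-V/def2-TZVP//B3LYP-D3(BJ)/def2-SVP in the gas phase, in electronic energy, above the complex of the two partners. The free-energy count from this zero comes to a 24.9 kcal/mol barrier at ωB97M-V/def2-TZVP//B3LYP-D3(BJ)/def2-SVP in the gas phase, in free energy (harmonic, 1 M), above the complex of the two partners.

Where does the step lead? The path closes with a -71.5 kcal/mol reaction energy at ωB97M-V/def2-TZVP//B3LYP-D3(BJ)/def2-SVP in the gas phase, in electronic energy, between the minima at the two ends of the path. The geometry level assigns a -68.9 kcal/mol reaction energy at B3LYP-D3(BJ)/def2-SVP in the gas phase, in electronic energy, between the minima at the two ends of the path. The separated molecules show a -76.2 kcal/mol reaction energy at ωB97M-V/def2-TZVP//B3LYP-D3(BJ)/def2-SVP in the gas phase, in electronic energy, between the separate, relaxed molecules of the two sides. The blind forecast of -62.0 kcal/mol for the reaction energy in electronic energy between the separate, relaxed molecules of the two sides at ωB97M-V/def2-TZVP//B3LYP-D3(BJ)/def2-SVP in the gas phase came out 14.2 kcal/mol too high.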